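`[CH:6]#[N+:3][CH2-:8].N#CC[CH:4]=[CH2:1]>>N#CC[C@@H:4]1[CH2:8][N:3]=[CH:6][CH2:1]1`

`[CH:6]#[N+:3][CH2-:8].CC(=O)N(C)[CH:4]=[CH2:1]>>CC(=O)N(C)[C@@H:4]1[CH2:8][N:3]=[CH:6][CH2:1]1`

The two reactions shown share their class: either one, taken from left to right as drawn, is a 1,3-dipolar cycloaddition of a nitrile ylide to an alkene.

The single change between the two structures lies in the alkene: the cyanomethyl member has a cyanomethyl group on C4, and the acetyl(methyl)amino member has an acetyl(methyl)amino group there. The nitrile ylide on the left-hand side is identical in both members, with a triple bond between C6 and N3, a formal positive charge on N3 and a formal negative charge on C8. Beside it stands the alkene, with a double bond between C1 and C4 and a terminal methylene at C1. The right-hand side of each member is one molecule holding a five-membered ring, and it carries no formal charges. Its ring atoms run C4, C8, N3, C6, C1 and back to C4. The right-hand side has two bonds that the left-hand side has not: C6-C1 and C8-C4. No bond is gone. C1-C4 drops to a single bond, and C6 and N3 are joined by a double bond. On each side the changed group sits directly on C4, an atom whose bonds change. The cyanomethyl group is attached through its methylene carbon, which bears the cyano group. The acetyl(methyl)amino group is attached through its nitrogen, which bears the methyl and the acetyl group.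

Either member's reaction energy is a difference between the separate, relaxed molecules of the two sides: right-hand side less left-hand side; reaction energies are ranked with their signs, the more negative being the lower, and not ranked at 1.0 kcal/mol or less apart; the same structures, those optimised in the gas phase, are used in both media; what is compared throughout is the electronic reaction energy at B3LYP-D3(BJ)/def2-SVP.

In the gas phase, -71.3 kcal/mol is computed as the reaction energy of the cyanomethyl member, -64.9 kcal/mol as that of the acetyl(methyl)amino member: a difference of 6.4 kcal/mol, and the cyanomethyl member lies lower.

For the reaction energy in a conductor-like polarizable continuum model of acetonitrile the calculation returns -71.3 kcal/mol for the cyanomethyl member and -65.2 kcal/mol for the acetyl(methyl)amino member: the cyanomethyl member is lower in reaction energy by 6.1 kcal/mol.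

The difference, the acetyl(methyl)amino member's reaction energy less the cyanomethyl member's, is what a formal exchange would cost or give: the acetyl(methyl)amino member's reaction forwards together with the cyanomethyl member's backwards.

Between the gas phase and the conductor-like model of acetonitrile the shifts in reaction energy are 0.0 kcal/mol for the cyanomethyl member, -0.3 kcal/mol for the acetyl(methyl)amino member: the difference goes from +6.4 kcal/mol to +6.1 kcal/mol, a change of 0.3 kcal/mol.

Within the class (328 counted pairs from 315 reactions), this change of medium shifts a reaction energy by 0.5 kcal/mol and the difference within a pair by 0.4 kcal/mol, median sizes; in eight pairs out of ten the difference changes by at most 0.7 kcal/mol; ranking is possible in the gas phase for 225 pairs: in the conductor-like model of acetonitrile the ranking comes out the same in 216, opposite in none, too close to call in 9; the pairs counted for the class include this pair.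

In the case of one more pair from this class, estimate the difference in the conductor-like model of acetonitrile by the one in the gas phase; eight times out of ten the two lie within 0.7 kcal/mol; the ranking is kept in 216 of 225 ranked pairs; one reaction energy alone shifts by 0.5 kcal/mol in the median, more than the 0.4 kcal/mol of a difference but short of double; whether the continuum model is right in itself, these counts do not say.

This pair's own difference changes by 0.3 kcal/mol between the two settings, within the rule's 0.7 kcal/mol; in the gas phase as in the conductor-like model of acetonitrile, the lower reaction energy belongs to the cyanomethyl member.

How often such an estimate holds was counted on some computed cases of the class; for further cases it may hold less often.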